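Start with the groups you can see on the reacting atoms in `C[n:8]1[n:3][n:7][c:2](-c2ccc(-c3ccc(C(F)(F)F)cc3)o2)[n:6]1>>C[N-:8][N+:6]#[C:2]c1ccc(-c2ccc(C(F)(F)F)cc2)o1.[N:3]#[N:7]`: a methyl group sits on N8 and a furan ring sits on C2. The step drawn here, read from left to right, is a loss of dinitrogen from a 2-substituted tetrazole to a nitrile imine.

What is the reactant, then? It is a ring of five atoms, four nitrogens and one carbon, and you read it as N8, N3, N7, C2, N6 and back to N8. The furan is joined to C2 through the furan carbon next to its oxygen. The furan carbon on the other side of that oxygen carries a phenyl ring, and that phenyl ring bears a trifluoromethyl group at the position opposite the furan.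

Which bonds are lost? Two bonds break: C2-N7 and N8-N3. N3 and N7 make up the second product, `[N:3]#[N:7]`, in which N3-N7 is drawn as a triple bond. The other product is the open chain `C[N-:8][N+:6]#[C:2]c1ccc(-c2ccc(C(F)(F)F)cc2)o1`, which runs from N8 through N6 to C2. There, N8 is drawn with a formal negative charge, N6 with a formal positive charge, and C2-N6 as a triple bond.

How many neighbours does each atom at a broken bond have? In the reactant, N8 has three: the methyl carbon, N3 and N6. In the product, it has two: the methyl carbon and N6. C2 has three in the reactant: N7, N6 and the furan carbon. In the product, it has two: N6 and the furan carbon.

As its zero a barrier has the reactant at its lowest located minimum; every barrier here is an electronic energy at B3LYP-D3(BJ)/def2-SVP; every structure stays as optimised in the gas phase; a solvent model changes the energy alone. This step has a barrier of 43.8 kcal/mol in the gas phase and one of 45.7 kcal/mol in a conductor-like polarizable continuum model of toluene: a change of +1.9 kcal/mol. With 274 steps of this class counted, the shifts centre on a median of +1.7 kcal/mol, with eight of ten inside +0.6 kcal/mol to +2.0 kcal/mol; this step is one of the counted; it lies within that span. Where a further step of this class comes in, to get the barrier in the conductor-like model of toluene, add 1.7 kcal/mol to the one in the gas phase, the margin being 1.1 kcal/mol (so far does the span reach from its median); that margin is on the change of medium alone; more than half of the median shift is margin here (1.1 kcal/mol of 1.7 kcal/mol): the direction carries to a further step, the size much less so. This step's barrier by the rule is 43.8 kcal/mol plus 1.7 kcal/mol, which is 45.5 kcal/mol; the barrier computed in the conductor-like model of toluene is 45.7 kcal/mol, and that leaves 0.2 kcal/mol, inside the margin; with nothing added the gap would be 1.9 kcal/mol.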